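`CC(C)[N:5]=[N+:4]=[N-:3].FC(F)(F)OC[C:2]#[CH:8]>>CC(C)[n:5]1[n:4][n:3][cH:8][c:2]1COC(F)(F)F`

`COC[N:5]=[N+:4]=[N-:3].FC(F)(F)OC[C:2]#[CH:8]>>COC[n:5]1[n:4][n:3][cH:8][c:2]1COC(F)(F)F`

The pair shown is made of two reactions of a single class: each time, from left to right as drawn, a 1,3-dipolar cycloaddition of an azide to an alkyne.

The one change between the two drawings is the group on N5: the isopropyl member carries an isopropyl group there, joined through its central carbon, and the methoxymethyl member carries a methoxymethyl group, joined through its methylene carbon, with the oxygen one atom out from that carbon. On the left-hand side of each reaction stand two molecules. One is the azide, an open chain of three nitrogens, N5, N4 and N3, with the group on the end nitrogen N5 and N3 bare at the other end. The other is the alkyne, with hydrogen on C8 and, on C2, a methylene that leads through oxygen to a trifluoromethyl group. On the right-hand side stands one molecule, a five-membered ring of three nitrogens and two carbons. Two bonds are new there, N5-C2 and N3-C8, in both members. No bond is gone. C2-C8, a triple bond on the left-hand side, stands in the ring on the right-hand side. The changed group sits directly on N5 on both sides, an atom whose bonds change; in the ring, N5 stands next to C2, the carbon with the side chain.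

Structures are not part of the comparison: reactants and products are the gas-phase ones in both media; for both members the reaction energy is taken between the separate, relaxed molecules of the two sides, right-hand side less left-hand side; a difference of 1.0 kcal/mol or less is too close to call; above that, the lower reaction energy is the more negative or less positive one; the reaction energies compared are electronic ones, from the single level B3LYP-D3(BJ)/def2-SVP.

In the gas phase, -78.4 kcal/mol is computed as the reaction energy of the isopropyl member, -77.9 kcal/mol as that of the methoxymethyl member; the two differ by 0.5 kcal/mol: too close to call.

Taken in a conductor-like polarizable continuum model of acetonitrile, the reaction energy is -79.6 kcal/mol in the isopropyl member's case and -78.5 kcal/mol in the methoxymethyl member's: the isopropyl member is lower in reaction energy by 1.1 kcal/mol.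

Run the methoxymethyl member's reaction forwards and the isopropyl member's backwards, on paper: the energy of that exchange is the methoxymethyl member's reaction energy less the isopropyl member's.

On going from the gas phase to the conductor-like model of acetonitrile the reaction energy of the isopropyl member shifts by -1.2 kcal/mol, the one of the methoxymethyl member by -0.6 kcal/mol; that takes the difference from +0.5 kcal/mol to +1.1 kcal/mol: a change of 0.6 kcal/mol.

The count for this class covers 697 pairs built from 504 reactions: the median shift of a reaction energy is 1.3 kcal/mol in size, the median change of a difference 0.4 kcal/mol; eight in ten differences change by 1.1 kcal/mol or less; a lower member is named in the gas phase in 438 pairs; in the conductor-like model of acetonitrile that member stays lower in 356, gives way in 2, and the call is too close in 80; this pair was itself counted for the class.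

For a pair of the class that was not counted, no correction is applied: the difference in the gas phase is taken over in the conductor-like model of acetonitrile, and eight times out of ten that misses by 1.1 kcal/mol or less; the ranking is kept in 356 of 438 ranked pairs; a difference changes by 0.4 kcal/mol in the median, a reaction energy on its own shifts by 1.3 kcal/mol: at least twice as much; the counts compare one setting with the other and give no verdict on the continuum model.

This pair's own difference changes by 0.6 kcal/mol between the two settings, within the rule's 1.1 kcal/mol; in the gas phase no lower member can be named, while in the conductor-like model of acetonitrile the isopropyl member lies lower.

How often such an estimate holds was counted on some computed cases of the class; for further cases it may hold less often.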